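What happens to the bonds in `C[C:3]#[CH:4].CC(C)C[S:5][OH:8]>>CC(C)C[S@@:5]([C:3](C)=[CH2:4])=[O:8]`, and how far does the barrier of this step depend on the kind of calculation?

Two bonds have to be made, C4-H8 and C3-S5, and one has to be broken, O8-H8. The step drawn here, read from left to right, is a syn addition of a sulfenic acid to an alkyne over five centres, giving the vinyl sulfoxide. The alkyne is propyne: C3 is its inner carbon and carries the methyl group, and C4 is the terminal carbon with one hydrogen of its own. In the sulfenic acid, S5 carries an isobutyl group and O8, and O8 carries H8. In the product, C3 bears the methyl group and S5 and is joined to C4 by a double bond in place of the triple bond. C4 now bears two hydrogens, the former H8 among them, and S5 is drawn with a double bond to O8.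

On geometries from B3LYP-D3(BJ)/def2-SVP throughout: electronic energies in the gas phase, with barriers from the separated molecules. 13.8 kcal/mol at B3LYP/def2-SVP, 7.9 kcal/mol at B3LYP-D3(BJ)/def2-SVP: this step's barrier moves by -5.9 kcal/mol between the two. Computed alike, 338 steps of its class show a median move of -6.4 kcal/mol; between -9.1 kcal/mol and -5.1 kcal/mol fall eight of ten moves: this step lies inside that span. For a next step computed alike expect the barrier at B3LYP-D3(BJ)/def2-SVP within 2.7 kcal/mol of its barrier at B3LYP/def2-SVP plus the class's median: in the class itself that held for eight of ten or more of the steps. Before anything is added, this step's two barriers stand 5.9 kcal/mol apart; with the median added the sum reads 7.4 kcal/mol and misses by 0.5 kcal/mol: within the allowance. The 338 steps counted include this step.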